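Start where nothing has yet changed, and ask only what the drawings allow. One partner is `CC(C)(C)/[CH:2]=[N+:8](/C)[O-:3]`: C2 carries a tert-butyl group and a hydrogen and is drawn with a double bond to N8, N8 carries a methyl group and a formal positive charge, and O3 is attached to N8 with a formal negative charge. The other partner is `FC(F)(F)[C:1]#[CH:9]`: C1 bears the trifluoromethyl group, C9 bears a hydrogen, and a triple bond is drawn between them. The product is `CC(C)(C)[C@@H:2]1[N:8](C)[O:3][C:1](C(F)(F)F)=[CH:9]1`, a ring of five atoms made of C2, N8, O3, C1 and C9.

What has to happen to get from one drawing to the other? C2-C9 forms. O3-C1 forms. C2-N8 drops to a single bond, and the triple bond C9-C1 is drawn as a double bond in the product. The whole change is written as `CC(C)(C)/[CH:2]=[N+:8](/C)[O-:3].FC(F)(F)[C:1]#[CH:9]>>CC(C)(C)[C@@H:2]1[N:8](C)[O:3][C:1](C(F)(F)F)=[CH:9]1`.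

That much is bookkeeping. A sceptic wants to know several things that no drawing tells. Does the path pass through any resting place, or is it one continuous event? Where on that path does the energy peak? How long are the two new bonds at that peak, and how much bonding do they already carry? How high is the peak, and does the answer depend on the method used for the energy?

On the number of stages, the calculation finds that the path has a single stage.

Two conventions must be fixed, or the numbers mean nothing. For the energies, energies are given in electronic energy at B3LYP-D3(BJ)/def2-SVP in the gas phase, unless something else is named, and a barrier is counted from the complex of the two partners. For the bonding, bond orders are Wiberg bond orders in the IAO basis.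

Now the top of the path. The atoms to watch are the two pairs that are to be joined, C2 with C9 and O3 with C1, which close the reacting atoms into a ring of five. In the computed path, at 41% of the stretch of the path in which the bonds change the electronic energy at B3LYP-D3(BJ)/def2-SVP in the gas phase is 13.1 kcal/mol above the complex of the two partners, with C2-C9 at 2.26 Å (bond order 0.30), O3-C1 at 2.13 Å (0.28). As for the location of the saddle point, judged by how far the bond changes have come, the transition state is early.

How high is the climb, then? The path itself has a barrier in electronic energy above the complex of the two partners at B3LYP-D3(BJ)/def2-SVP in the gas phase that comes to 13.1 kcal/mol. Is that number an artefact of the method that supplied the geometry? A second energy evaluation on the same structures yields a barrier in electronic energy above the complex of the two partners at ωB97M-V/def2-TZVP//B3LYP-D3(BJ)/def2-SVP in the gas phase that comes to 15.3 kcal/mol.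

When does each new bond reach the midpoint of its change? For the carbon-carbon contact, C2-C9 reaches half of its change at 55% of the stretch of the path in which the bonds change. For the oxygen-carbon contact, O3-C1 reaches half of its change at 61% of that stretch.

What remains is the product end. The thing to inspect there is whether the same two contacts have become ordinary ring bonds, and where the energy stands relative to the starting complex. Close to the end of the computed path, at 98% of the stretch of the path in which the bonds change the electronic energy at B3LYP-D3(BJ)/def2-SVP in the gas phase is 33.4 kcal/mol below the complex of the two partners, with C2-C9 at 1.60 Å (bond order 0.95), O3-C1 at 1.44 Å (0.98).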